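`C[CH:7]([OH:2])[O:5][C:9](=O)[CH:1](O)O`

Start with the ring of atoms in which the bonds change. At the saddle point the reacting atoms form a ring of six: C1, H2, O2, C7, O5 and C9. You can trace it in the labelled reactant `C[CH:7]([OH:2])[O:5][C:9](=O)[CH:1](O)O`. O2 carries H2 and sits on C7. C7 is joined through O5 to the carbonyl carbon C9, and C9 is joined to C1, the carbon with two hydroxyl groups.

What has to happen around that ring? O2-H2 breaks and C1-H2 forms, so the hydrogen passes from oxygen to carbon. C7-O5 breaks and C1-C9 breaks. C7-O2 rises to a double bond, and C9-O5 rises to a double bond. Where does that leave you? With three molecules: `OCO`, `CC=O` and `O=C=O`. Here is the whole step: `C[CH:7]([OH:2])[O:5][C:9](=O)[CH:1](O)O>>O[CH2:1]O.C[CH:7]=[O:2].O=[C:9]=[O:5]`.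

The saddle point and the minima on both sides of it were optimised at B3LYP-D3(BJ)/def2-SVP, and every other level is a single point on those geometries. Before any energy, one convention: what follows is electronic energy at B3LYP-D3(BJ)/def2-SVP in the gas phase wherever nothing else is named, with each barrier counted from the minimum at the reactant end of the path.

Now the open questions. How high is the barrier for this step? How far does that number differ when you take another level? What does the dispersion term alone do to it?

Take the dispersion term to begin with: at B3LYP-D3(BJ)/def2-SVP, in electronic energy, the D3(BJ) dispersion term moves the barrier, counted from the minimum at the reactant end of the path, by 0.8 kcal/mol, which counts as about the same. Which level comes next? The one with the triple-zeta basis set, where in electronic energy in the gas phase, the change from B3LYP-D3(BJ)/def2-SVP to M06-2X/def2-TZVP//B3LYP-D3(BJ)/def2-SVP raises the barrier, counted from the minimum at the reactant end of the path, by 8.2 kcal/mol. For the remaining level, in electronic energy in the gas phase, the change from B3LYP-D3(BJ)/def2-SVP to ωB97M-V/def2-TZVP//B3LYP-D3(BJ)/def2-SVP raises the barrier, counted from the minimum at the reactant end of the path, by 6.5 kcal/mol.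

And the barriers themselves, in that order of levels? You can read them side by side: on the geometries optimised at B3LYP-D3(BJ)/def2-SVP, the saddle point's and those of the minima on both sides, the barrier in electronic energy above the minimum at the reactant end of the path in the gas phase comes to 63.1 kcal/mol at B3LYP-D3(BJ)/def2-SVP, 63.9 kcal/mol at B3LYP/def2-SVP, 71.3 kcal/mol at M06-2X/def2-TZVP and 69.6 kcal/mol at ωB97M-V/def2-TZVP.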